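In `O=[C:6]=[CH:9]Br`, C9 carries the bromine and one hydrogen, and C6 next to it carries a doubly bonded oxygen. In `C[Si](C)(C)OC[CH:1]=[O:7]`, C1 is the aldehyde carbon, doubly bonded to O7, and beside it stands a methylene group bearing the oxygen of the trimethylsilyl ether. The product `C[Si](C)(C)OC[C@@H:1]1[O:7][C:6](=O)[C@@H:9]1Br` holds a four-membered ring. C9-C1 forms and C6-O7 forms. C9-C6 drops to a single bond, and C1-O7 drops to a single bond.

A sceptic wants three things settled before accepting any single height. How high is the saddle point that joins these structures? From which starting point is that height measured? And does the figure stay put when the method changes on the same geometries?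

What follows is electronic energy at ωB97M-V/def2-TZVP on geometries from B3LYP-D3(BJ)/def2-SVP in the gas phase wherever nothing else is named, with each barrier counted from the separated molecules. For this saddle point the calculation arrives at a barrier of 17.3 kcal/mol in electronic energy above the separated molecules at ωB97M-V/def2-TZVP//B3LYP-D3(BJ)/def2-SVP in the gas phase.

Separated molecules are one possible start. Another start lies at the reactant end of the path. Measured from there, the same saddle point has a barrier of 23.0 kcal/mol in electronic energy above the complex of the two partners at ωB97M-V/def2-TZVP//B3LYP-D3(BJ)/def2-SVP in the gas phase.

How far apart do the two zeros lie for the method that produced the geometries? Counted from the complex of the two partners the barrier in electronic energy at B3LYP-D3(BJ)/def2-SVP in the gas phase is 8.5 kcal/mol higher than counted from the separated molecules. Keep basis-set superposition in mind: with a double-zeta basis, partners that sit close use each other's basis functions, so the complex and the saddle point both come out a few kcal/mol too low relative to the separated molecules.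

The third question remains: with the structures held fixed, what does each method give? Four methods can be compared on one set of geometries, all from a common start.

With the saddle point and the minima on both sides kept as optimised at B3LYP-D3(BJ)/def2-SVP, the barrier in electronic energy above the separated molecules in the gas phase comes to 11.9 kcal/mol at B3LYP-D3(BJ)/def2-SVP, 18.1 kcal/mol at M06-2X/def2-TZVP, 10.1 kcal/mol at PBE0-D3(BJ)/def2-SVP and 17.3 kcal/mol at ωB97M-V/def2-TZVP.

Each shift can also be stated against the method that produced the geometries. Set against B3LYP-D3(BJ)/def2-SVP, M06-2X/def2-TZVP//B3LYP-D3(BJ)/def2-SVP raises the barrier, counted from the separated molecules, by 6.2 kcal/mol, both in electronic energy in the gas phase. The remaining comparison runs the other way: set against B3LYP-D3(BJ)/def2-SVP, PBE0-D3(BJ)/def2-SVP//B3LYP-D3(BJ)/def2-SVP lowers the barrier, counted from the separated molecules, by 1.8 kcal/mol, both in electronic energy in the gas phase.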